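What has to change in the bonds of `CC(C)C/[N:4]=[C:7](\C)[N-:6][N+:3]#[C:8]C>>CC(C)C[n:4]1[c:8](C)[n:3][n:6][c:7]1C`, and what is each side as drawn?

The bonds to make and break amount to a single new one, C8-N4, which forms. The step drawn here, read from left to right, is a ring closure of an N-imidoyl nitrile imine to a 4H-1,2,4-triazole.

Start on the left. The reactant is one open-chain molecule with two formal charges of opposite sign, minus on N6 and plus on N3, and its net charge is zero. C8 is the carbon end of a triple bond to N3, and a methyl group sits on it. N4 is the nitrogen end of a double bond to C7, and an isobutyl group sits on it. C7 bears a methyl group of its own.

Now the right. The product is again one molecule, neutral, and its formal charges are gone. It is a five-membered ring made of three nitrogens and two carbons, in the order N4, C8, N3, N6, C7. The new bond C8-N4 closes this ring. Draw the ring with localised double bonds and the other changes can be read off. C7-N4 drops to a single bond. N6-C7 rises to a double bond. C8-N3, a triple bond on the left, is a double bond on the right.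

Both reaction energies are taken between the reactant and the product, each at its lowest located minimum, the reactant side's energy being taken off the product side's; geometries, harmonic frequencies and energies are all computed at B3LYP-D3(BJ)/def2-SVP in the gas phase; the class is one in which one molecule becomes another. This step's reaction energy: -57.4 kcal/mol in electronic energy, -54.3 kcal/mol with zero-point energy; the correction is +3.1 kcal/mol. Zero-point energy is what vibrations hold even at absolute zero; as many molecules leave as entered, and what changes is how stiff the vibrations are. Over all 14,077 computed steps in which one molecule becomes another, whatever their class, none larger than 26 non-hydrogen atoms, the corrections centre on a median of 0.0 kcal/mol, with four in five between -0.9 kcal/mol and +1.8 kcal/mol; for any such step of a class not counted here the electronic reaction energy stands as the estimate; margin 1.8 kcal/mol. Set apart as this class, 33 counted steps show a median correction of +2.3 kcal/mol, with +2.1 kcal/mol to +2.9 kcal/mol for four in five; this step lies over that range. Knowing the class sharpens the estimate: add 2.3 kcal/mol to the electronic reaction energy of a further step to reach the one with zero-point energy, margin 0.6 kcal/mol (how far that range reaches from its median); it is the correction's spread that the margin measures: how accurate the reaction energy is at this level is another matter. Here the rule by the count of molecules leaves -57.4 kcal/mol as it stands, and the calculation gives -54.3 kcal/mol: a gap of 3.1 kcal/mol, outside that rule's margin of 1.8 kcal/mol. With the class's median instead, -57.4 kcal/mol plus 2.3 kcal/mol makes -55.1 kcal/mol, 0.8 kcal/mol away from the computed -54.3 kcal/mol, outside the class's margin of 0.6 kcal/mol; the nearer estimate is the class's.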